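How far apart do the radical carbon of this aryl ring and the terminal carbon of its allyl group stand at the saddle point, and how high is the barrier there? The step is drawn as `c1c(Cl)c(c(cc1Cl)CNc1ccc(c([c:5]1)OC[CH:9]=[CH2:6])C(OC)=O)O>>C(OC)(=O)c1ccc([c:5]2c1OC[CH:9][CH2:6]2)NCc1cc(cc(c1O)Cl)Cl`. As drawn, the step is a closure of a six-membered ring by an aryl radical at an allyl group.

The reactant carries its radical centre on C5, a ring carbon with no substituent. One neighbour of C5 bears the nitrogen of a secondary amine, whose other substituent is a benzyl group carrying two chlorines and a hydroxyl group. The other neighbour bears the oxygen of the allyloxy group, and the ring carbon next to that one holds the methyl ester. The chain from that oxygen runs through a methylene group to C9 and on to C6, the terminal carbon of the double bond.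

Comparing the two drawings, C6-C5 forms and C6-C9 turns into a single bond. No bond breaks as drawn. In the product, C9 carries the radical.

Two questions concern the transition state. How far apart are C5 and C6 there? And how much has the length of C6-C9 changed from the double bond of the reactant? The optimised structure shows C6-C5 of length 2.34 Å at the saddle, set beside a C6-C5 distance of 1.51 Å at the end of the path. For the other bond, the three pictures show C6-C9 measuring 1.32 Å at the path's reactant end, C6-C9 measuring 1.34 Å at the saddle and C6-C9 measuring 1.48 Å at the product end.

For the energies, barriers start from the path's first minimum, as gas-phase electronic energy. Both geometries and energies were taken from OrbMol v2 (a neural network potential). How high, then, is the barrier, and where does the step finish? The calculation yields a 7.5 kcal/mol barrier. The closure comes with a reaction energy of -38.9 kcal/mol, from the first minimum to the last. The path began from a single initial conformer. The potential approximates ωB97M-V with def2-TZVPD.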